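Going from left to right in `CS[C:6]([O:7][C:8](C)(C)[CH:1]=[CH2:5])=[S:3]>>CS[C:6](=[O:7])[S:3][CH2:5][CH:1]=[C:8](C)C`, the bond S3-C5 has to be made and the bond O7-C8 has to be broken. As drawn, from left to right, this step is a concerted [3,3] rearrangement of an O-allylic thiono compound to the S-allylic thiolo compound. In the reactant, C6 bears a methylthio group, a double bond to S3 and a single bond to O7. O7 is joined to C8, a carbon with no hydrogen on it, which carries two methyl groups and a vinyl group made up of C1 and its methylene end, C5. Four further bonds change their drawn order. C6-O7 rises to a double bond, and S3-C6 drops to a single bond. C8-C1 rises to a double bond, and C1-C5 drops to a single bond. The product is a carbonyl compound: C6 now bears the oxygen O7 as its carbonyl oxygen and stands between two sulfur atoms, S3 now bears the methylene carbon C5, and C8 now bears its two methyl groups and a double bond in place of the oxygen. At the saddle point, the reacting atoms S3, C6, O7, C8, C1 and C5 form a ring of six atoms, a chair. Geometries from B3LYP-D3(BJ)/def2-SVP; on them electronic energies in the gas phase, barriers from the reactant at its lowest located minimum. This step's barrier reads 18.5 kcal/mol at B3LYP-D3(BJ)/def2-SVP and 16.9 kcal/mol at B3LYP-D3(BJ)/def2-TZVP, a move by -1.6 kcal/mol. In its class, 201 steps computed alike, the same change comes to -1.4 kcal/mol in the median and to between -2.1 kcal/mol and -0.8 kcal/mol in eight of ten: this step lies inside that span. To estimate the barrier at B3LYP-D3(BJ)/def2-TZVP of a next step computed alike, take its barrier at B3LYP-D3(BJ)/def2-SVP, add the median of the class and keep 0.7 kcal/mol as allowance; eight of ten or more of the counted steps lay inside. Left as it stands, this step's 18.5 kcal/mol at B3LYP-D3(BJ)/def2-SVP lies 1.6 kcal/mol from its barrier at B3LYP-D3(BJ)/def2-TZVP; adding the median gives 17.1 kcal/mol and leaves 0.2 kcal/mol: within the allowance. This step is itself among the 201 steps counted.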